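`F/[CH:4]=[CH:7]/[CH:1]=[CH2:3].CC(=O)/[CH:6]=[CH:8]/C(F)(F)F`

Notes to self on the ring where everything happens: at the saddle point the reacting atoms C3, C1, C7, C4, C6 and C8 form a ring of six atoms, in the exo arrangement, with the diene s-cis. The diene is `F/[CH:4]=[CH:7]/[CH:1]=[CH2:3]`; C4 carries the fluorine and C3 is the methylene end. The other molecule is `CC(=O)/[CH:6]=[CH:8]/C(F)(F)F`; C6 carries the acetyl group and C8 the trifluoromethyl group. The product is `CC(=O)[C@H:6]1[C@H:4](F)[CH:7]=[CH:1][CH2:3][C@@H:8]1C(F)(F)F`.

Reading the bond changes off the drawings: C3-C8 forms and C4-C6 forms, which gives two new bonds. C3-C1 drops to a single bond, C7-C4 drops to a single bond and C8-C6 drops to a single bond. C1-C7 rises to a double bond. The product keeps that one double bond inside its new carbocycle, with fluorine, acetyl and trifluoromethyl on three neighbouring ring carbons.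

The saddle point and the minima on both sides were optimised at B3LYP-D3(BJ)/def2-SVP in the gas phase; the other levels are single points on those geometries. Questions to keep in mind: how high is the barrier at the geometry's own level? What does each of the other levels give for the same saddle point? Which way, and by how much, does each differ from the geometry's own level?

Convention before any energy: barriers are counted from the separated molecules; unless something else is named they are given in electronic energy, in the gas phase, at B3LYP-D3(BJ)/def2-SVP.

Barriers, with the geometry's own level at the start. The optimisation level yields a barrier of 4.6 kcal/mol in electronic energy above the separated molecules at B3LYP-D3(BJ)/def2-SVP in the gas phase. Next in my order of levels comes a barrier of 6.8 kcal/mol in electronic energy above the separated molecules at M06-2X/6-31G(d)//B3LYP-D3(BJ)/def2-SVP in the gas phase. The remaining level returns a barrier of 3.3 kcal/mol in electronic energy above the separated molecules at PBE0-D3(BJ)/def2-SVP//B3LYP-D3(BJ)/def2-SVP in the gas phase.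

Reaction energies, same order. For the step as a whole the calculation finds a reaction energy of -49.4 kcal/mol in electronic energy between the separate, relaxed molecules of the two sides at B3LYP-D3(BJ)/def2-SVP in the gas phase. The second level has a reaction energy of -56.0 kcal/mol in electronic energy between the separate, relaxed molecules of the two sides at M06-2X/6-31G(d)//B3LYP-D3(BJ)/def2-SVP in the gas phase. The third has a reaction energy of -58.7 kcal/mol in electronic energy between the separate, relaxed molecules of the two sides at PBE0-D3(BJ)/def2-SVP//B3LYP-D3(BJ)/def2-SVP in the gas phase.

Now the shifts in the barrier. Set against B3LYP-D3(BJ)/def2-SVP, M06-2X/6-31G(d)//B3LYP-D3(BJ)/def2-SVP raises the barrier, counted from the separated molecules, by 2.1 kcal/mol, both in electronic energy in the gas phase. Set against B3LYP-D3(BJ)/def2-SVP, PBE0-D3(BJ)/def2-SVP//B3LYP-D3(BJ)/def2-SVP lowers the barrier, counted from the separated molecules, by 1.4 kcal/mol, both in electronic energy in the gas phase.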